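`CC(=O)c1ccc([C:3](=O)[O:7]/[CH:5]=[CH:9]\[C:1](C)=[O:6])cc1>>CC(=O)c1ccc([C:3](=O)[O:6]/[C:1](C)=[CH:9]\[CH:5]=[O:7])cc1`

`COc1ccccc1[C:3](=O)[O:7]/[CH:5]=[CH:9]\[C:1](C)=[O:6]>>COc1ccccc1[C:3](=O)[O:6]/[C:1](C)=[CH:9]\[CH:5]=[O:7]`

As drawn, from left to right, either reaction is a 1,5-shift of an acyl group between the two oxygens of an enol ester of a 1,3-dicarbonyl compound.

The single change between the two structures is the aryl group on C3: a 4-acetylphenyl group in the 4-acetylphenyl member and a 2-methoxyphenyl group in the 2-methoxyphenyl member. C3 is the carbonyl carbon of the ester, and in the shift it gains one bond to oxygen and loses another, which places the varied aryl group directly on a reacting atom. In the 4-acetylphenyl member, an acetyl group occupies the para position of the ring relative to the carbon bonded to C3; in the 2-methoxyphenyl member, a methoxy group occupies the ortho position relative to that carbon. Each reactant is an enol ester: O7 links C3 to C5, C5 is double-bonded to C9, and C9 is bonded to C1, the carbonyl carbon of a methyl ketone whose oxygen is O6. In both reactions, the O6-C3 bond forms and the O7-C3 bond breaks, passing the aroyl group from O7 to O6. Along the chain, C1-C9 rises to a double bond, C5-O7 rises to a double bond, O6-C1 drops to a single bond, and C9-C5 drops to a single bond. Each product is an enol ester of the same chain: O6 links C3 to C1, which bears the methyl group and is double-bonded to C9, and C5 is an aldehyde carbon with O7 as its carbonyl oxygen.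

No lower barrier is named where the two lie within 1.0 kcal/mol; the zero of both barriers is the reactant at its lowest located minimum; the numbers compared are electronic energies at B3LYP-D3(BJ)/def2-SVP; each structure is the one optimised in the gas phase, and the solvent model is laid on it by a single point. The 4-acetylphenyl member's barrier stands at 18.9 kcal/mol and the 2-methoxyphenyl member's at 17.1 kcal/mol in the gas phase; the gap is 1.8 kcal/mol, and the lower barrier is the 2-methoxyphenyl member's. The barriers in a conductor-like polarizable continuum model of acetonitrile are 18.4 kcal/mol for the 4-acetylphenyl member and 16.8 kcal/mol for the 2-methoxyphenyl member: the two lie 1.6 kcal/mol apart, and the 2-methoxyphenyl member has the lower barrier. The barriers move by -0.5 kcal/mol for the 4-acetylphenyl member and by -0.3 kcal/mol for the 2-methoxyphenyl member between the gas phase and the conductor-like model of acetonitrile; the gap, the 2-methoxyphenyl member's barrier less the 4-acetylphenyl member's, goes from -1.8 kcal/mol to -1.6 kcal/mol: a move of 0.2 kcal/mol. Over 311 counted pairs, made of 235 reactions of this class, the sizes of the moves have these medians: 0.5 kcal/mol for a barrier, 0.3 kcal/mol for a gap; for eight of ten gaps the move is 0.8 kcal/mol or less; the order that is called in the gas phase, in 175 pairs, stands in the conductor-like model of acetonitrile in 149, is turned round in none and is too close to call in 26; this pair is among those counted. Should a further pair of this class come up, what the gap is in the gas phase serves as the estimate in the conductor-like model of acetonitrile, and 0.8 kcal/mol is what eight of ten keep within; a single barrier moves further, though by less than twice as much: 0.5 kcal/mol in the median against 0.3 kcal/mol; these numbers are on the change of medium alone, not on how true the continuum model is. With 0.2 kcal/mol, the move of this pair's gap lies within the 0.8 kcal/mol that eight of ten keep; and the order stands: the lower barrier is the 2-methoxyphenyl member's in the gas phase and in the conductor-like model of acetonitrile.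

How often such an estimate holds was counted on some computed cases of the class; for further cases it may hold less often.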